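`C/[N:6]=[N+:9](/C)[O-:5].[CH2:4]=[CH2:7]`

Two new bonds have to be made here, N6-C4 and O5-C7, and no bond breaks outright. N6-N9 drops to a single bond, and C4-C7 drops to a single bond. N9-O5 is drawn as a single bond on both sides of the arrow.

The partners are `C/[N:6]=[N+:9](/C)[O-:5]` and ethene, `[CH2:4]=[CH2:7]`. In `C/[N:6]=[N+:9](/C)[O-:5]`, N6 carries one methyl group and is double-bonded to N9. N9 carries the other methyl group and the oxygen O5, with the formal positive charge on N9 and the formal negative charge on O5. That gives a chain of three atoms with N6 and O5 at its ends. Ethene brings two carbons, C4 and C7, joined by a double bond. N6 ends up on C4 and O5 ends up on C7, so the chain and the two carbons make the five-membered ring of `CN1CCON1C`, with a methyl group on each nitrogen. Every atom of both partners ends up in the product, so there is nothing to separate off at the end.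

That much comes from the drawing alone, and it leaves the questions a working chemist wants answered. Where on the path does the transition state lie? How high is it? Do N6-C4 and O5-C7 form together, or one after the other?

Two conventions apply from here on. Throughout, the level is B3LYP-D3(BJ)/def2-SVP in the gas phase and the energies are given in electronic energy, unless something else is named; a barrier is counted from the complex of the two partners. For reading the bonds, charges are IAO charges and bond orders are Wiberg bond orders in the IAO basis.

The things to look at along the path are the two distances, N6 to C4 and O5 to C7, and the bond orders that go with them. 24% into the stretch of the path in which the bonds change, the electronic energy at B3LYP-D3(BJ)/def2-SVP in the gas phase stands at 18.6 kcal/mol above the complex of the two partners; N6-C4 is 2.37 Å long (bond order 0.14), O5-C7 is 2.28 Å long (0.14).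

Next comes the top of the path, the point that sets the height of the whole reaction. In the calculation, the transition state comes at 53% of the stretch of the path in which the bonds change. Judged by how far the bond changes have come, the transition state is central. The climb to that point comes out as a barrier of 27.7 kcal/mol in electronic energy above the complex of the two partners at B3LYP-D3(BJ)/def2-SVP in the gas phase. Beside it stands a barrier of 30.4 kcal/mol in electronic energy above the complex of the two partners at ωB97M-V/def2-TZVP//B3LYP-D3(BJ)/def2-SVP in the gas phase.

Now the two new bonds, taken one against the other. How do they compare at the top? At the transition state, N6-C4 and O5-C7 are about equally far along. And over the whole stretch, where does each one pass its midpoint? N6-C4 is half changed at 55% of the stretch of the path in which the bonds change, and O5-C7 is half changed at 56% of that stretch. That brings back the question of order. Along the path N6-C4 and O5-C7 change together. As for the shape of the profile, the path has a single stage.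

What remains is the product end, with the ring of `C[N:6]1[CH2:4][CH2:7][O:5][N:9]1C` in view and the same two distances to read once more. 97% into the stretch of the path in which the bonds change, the electronic energy at B3LYP-D3(BJ)/def2-SVP in the gas phase stands at 1.3 kcal/mol below the complex of the two partners; N6-C4 is 1.58 Å long (bond order 0.93), O5-C7 is 1.56 Å long (0.89).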